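`C[C:5](/[CH:2]=[CH:6]/c1cccc(Cl)c1)=[N+:9]=[N-:8]`

At the reactant end of the path sits one open chain. C5 carries a methyl group and stands between two neighbours, C2 on one side and N9 on the other. N9 is joined to N8, the outer nitrogen of the diazo unit, and the drawing puts a formal plus on N9 and a formal minus on N8. C2 is joined by a double bond to C6, and C6 carries the chlorophenyl ring. N8 has no carbon neighbour at this end.

Here is the step as drawn: `C[C:5](/[CH:2]=[CH:6]/c1cccc(Cl)c1)=[N+:9]=[N-:8]>>C[C:5]1=[CH:2][C@@H:6](c2cccc(Cl)c2)[N:8]=[N:9]1`.

The step drawn here, read from left to right, is a 1,5-electrocyclisation of a vinyldiazo compound to a 3H-pyrazole.

The two drawings tell a synthetic chemist what has to happen. One bond forms, C6-N8. The product carries a five-membered ring with two nitrogens side by side. C2-C5 rises to a double bond, and C6-C2 and C5-N9 each drop to a single bond. N9-N8 is drawn double on both sides, and the formal charges on N9 and N8 are gone in the product. C6 ends up as a stereocentre, holding its hydrogen and the chlorophenyl ring. C2 and C6 each hold one hydrogen on both sides, and the methyl group and the chlorophenyl ring stay as they are drawn.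

Anyone planning to make this ring wants a height and a place on the path from the calculation. For the numbers that come next, energies are given in electronic energy at B3LYP-D3(BJ)/def2-SVP in the gas phase and a barrier is counted from the minimum at the reactant end of the path, unless something else is named. Bond orders are Wiberg bond orders in the IAO basis and charges are IAO charges. The path has a single stage.

Look at C6 and N8, the two atoms of the new bond. 3% of the way along the stretch of the path in which the bonds change, the electronic energy at B3LYP-D3(BJ)/def2-SVP in the gas phase lies 16.6 kcal/mol above the minimum at the reactant end of the path; C6-N8 measures 2.62 Å (bond order 0.13).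

Where does the transition state lie? The transition state comes at 36% of the stretch of the path in which the bonds change.

How high does it stand? The climb comes out as a barrier that comes to 22.3 kcal/mol in electronic energy above the minimum at the reactant end of the path at B3LYP-D3(BJ)/def2-SVP in the gas phase. Beside it stands a barrier that comes to 22.6 kcal/mol in electronic energy above the minimum at the reactant end of the path at ωB97M-V/def2-TZVP//B3LYP-D3(BJ)/def2-SVP in the gas phase.

How far has the bond change come at that saddle point? Judged by how far the bond change has come at the transition state, 34% (under 40% early, over 60% late), the transition state is early; the per cent of the stretch says where it lies on the way, which is another measure.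

Which place on the stretch marks the midpoint of the change in C6-N8? C6-N8 is half changed at 50% of the stretch of the path in which the bonds change.

Now take C6 and N8 again, the pair that closes the ring. 99% of the way along the stretch of the path in which the bonds change, the electronic energy at B3LYP-D3(BJ)/def2-SVP in the gas phase lies 6.0 kcal/mol above the minimum at the reactant end of the path; C6-N8 measures 1.58 Å (bond order 0.92).

At 99% of that stretch the path is not yet at its end: the energy there lies 8.4 kcal/mol above the minimum at the product end of the path. The calculation gives a reaction energy that comes to -2.4 kcal/mol in electronic energy between the minima at the two ends of the path at B3LYP-D3(BJ)/def2-SVP in the gas phase. B3LYP-D3(BJ)/def2-SVP puts this step's reaction energy too high: on the same geometries ωB97M-V/def2-TZVP gives -12.8 kcal/mol.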